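We start at the reactant end of the path, with two molecules on the board. One is `C1CC1[N+:7](=[CH2:5])[O-:8]`. Here N7 carries a cyclopropyl group and a formal plus charge, it has a double bond to the methylene carbon C5, and it has a single bond to O8, which carries a formal minus charge. The other is `Fc1cc(F)cc([C:9]#[N:6])c1`, a benzene ring with two fluorine atoms and a cyano group, in which C9 is triple-bonded to N6. The whole step as drawn is `C1CC1[N+:7](=[CH2:5])[O-:8].Fc1cc(F)cc([C:9]#[N:6])c1>>Fc1cc(F)cc([C:9]2=[N:6][CH2:5][N:7](C3CC3)[O:8]2)c1`.

As drawn, from left to right, this step is a 1,3-dipolar cycloaddition of a nitrone to a nitrile.

Let us read the right-hand side atom by atom. C5 is now bonded to N6, and O8 is now bonded to C9. So two bonds form, C5-N6 and O8-C9, and they close a five-membered ring of C9, N6, C5, N7 and O8. The aryl ring stays on C9, and the cyclopropyl group stays on N7. In the drawing, C5-N7 drops to a single bond, and N6-C9 drops to a double bond. That gives us the bonds to watch, and we can now walk along the path and put our questions as we go.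

For the energies, barriers are counted from the complex of the two partners; unless something else is named they are given in electronic energy, in the gas phase, at B3LYP-D3(BJ)/def2-SVP. For the bonds, the bond orders are of Wiberg's kind, in the IAO basis.

Watching C5 with N6 and O8 with C9, we find that 51% into the stretch of the path in which the bonds change, the electronic energy at B3LYP-D3(BJ)/def2-SVP in the gas phase stands at 17.8 kcal/mol above the complex of the two partners; C5-N6 is 2.13 Å long (bond order 0.29), O8-C9 is 2.00 Å long (0.32).

Where does the transition state lie on the way? The transition state comes at 59% of the stretch of the path in which the bonds change.

How high does that saddle point stand? In the calculation the climb comes out as an 18.8 kcal/mol barrier in electronic energy above the complex of the two partners at B3LYP-D3(BJ)/def2-SVP in the gas phase, beside a 19.4 kcal/mol barrier in electronic energy above the complex of the two partners at ωB97M-V/def2-TZVP//B3LYP-D3(BJ)/def2-SVP in the gas phase.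

How far have the two forming bonds come there, judged by their bond orders? The two forming bonds have made 41% of their change in bond order at the transition state, on average: by that measure (under 40% early, over 60% late) it is central; where it lies on the way, in per cent of the stretch, is another measure.

Do C5-N6 and O8-C9 change together, or one after the other? Along the path C5-N6 and O8-C9 change together. The path has a single stage. C5-N6 is half changed at 65% of the stretch of the path in which the bonds change, and O8-C9 is half changed at 66% of that stretch.

We stay with the same four atoms, C5, N6, O8 and C9, and move on along the path: 75% into the stretch of the path in which the bonds change, the electronic energy at B3LYP-D3(BJ)/def2-SVP in the gas phase stands at 12.8 kcal/mol above the complex of the two partners; C5-N6 is 1.80 Å long (bond order 0.68), O8-C9 is 1.72 Å long (0.65).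

At 75% of that stretch the path is not yet at its end: the energy there lies 29.4 kcal/mol above the minimum at the product end of the path. Over the whole path the calculation has a reaction energy of -16.6 kcal/mol in electronic energy between the minima at the two ends of the path at B3LYP-D3(BJ)/def2-SVP in the gas phase.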